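`CC(=O)N(C)[C:7]1=[C:4](C(F)(F)F)[N:9](C)[C:8](=[O:3])[C:6]1=O>>CC(=O)N(C)[C:7](/[C:4](C(F)(F)F)=[N:9]/C)=[C:6]=O.[C-:8]#[O+:3]`

`CCO[C:7]1=[C:4](C(F)(F)F)[N:9](C)[C:8](=[O:3])[C:6]1=O>>CCO[C:7](/[C:4](C(F)(F)F)=[N:9]/C)=[C:6]=O.[C-:8]#[O+:3]`

Each of the two reactions drawn here, read from left to right, is a loss of carbon monoxide from a pyrrole-2,3-dione to an imidoylketene.

The single change between the two structures is the group on C7: the acetyl(methyl)amino member carries there a nitrogen that bears a methyl and an acetyl group, and the ethoxy member carries the oxygen of an ethoxy group. Everything else is drawn alike in both reactions. Each reactant is a five-membered ring of four carbons and one nitrogen. Going round it, C7 is double-bonded to C4, which bears a trifluoromethyl group; C4 is bonded to N9, which bears a methyl group; N9 is bonded to the carbonyl carbon C8, whose oxygen is O3; C8 is bonded to C6, the other carbonyl carbon, and C6 is bonded back to C7. Two bonds break in each reaction, N9-C8 and C8-C6. Between atoms that were apart, no bond appears. C8 departs with O3 as carbon monoxide, and C8-O3 rises to a triple bond. In the remaining chain, N9-C4 rises to a double bond, C7-C4 drops to a single bond and C6-C7 rises to a double bond. The group that varies sits on C7, which is no end of either breaking bond and is the direct neighbour of C6, an end of C8-C6. The organic product is an open-chain imidoylketene, in which C7 carries the varied group, C6 and its oxygen complete the ketene unit, and C4 holds the trifluoromethyl group and the imine nitrogen N9 with its methyl group.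

Two barriers that lie 1.0 kcal/mol or less apart count as too close to call; both media use one set of geometries, optimised in the gas phase; the zero of both barriers is the reactant at its lowest located minimum; the kind of energy and the level stay the same throughout: electronic energy, at B3LYP-D3(BJ)/def2-SVP. In the gas phase one finds a barrier of 49.8 kcal/mol for the acetyl(methyl)amino member and of 52.9 kcal/mol for the ethoxy member; the gap is 3.1 kcal/mol, and the lower barrier is the acetyl(methyl)amino member's. For the acetyl(methyl)amino member the barrier in a conductor-like polarizable continuum model of acetonitrile is 53.2 kcal/mol, for the ethoxy member it is 56.2 kcal/mol; between the two lies a gap of 3.0 kcal/mol, the acetyl(methyl)amino member being the lower. The barriers move by +3.4 kcal/mol for the acetyl(methyl)amino member and by +3.3 kcal/mol for the ethoxy member between the gas phase and the conductor-like model of acetonitrile; with its sign, as the ethoxy member's barrier less the acetyl(methyl)amino member's, the gap reads +3.1 kcal/mol and then +3.0 kcal/mol: a move of 0.1 kcal/mol. Across 252 counted pairs of 158 reactions in this class, a barrier's move has a median size of 5.2 kcal/mol, a gap's move one of 0.6 kcal/mol, and eight of ten gaps move by no more than 1.4 kcal/mol; 186 of the pairs have a gap that is called in the gas phase: in the conductor-like model of acetonitrile the order is kept in 172 of these, turned round in none and too close to call in 14; this pair is among those counted. If a further pair of this class is in question, the gap in the conductor-like model of acetonitrile is estimated as the gap in the gas phase, plus or minus 1.4 kcal/mol in eight cases of ten; a single barrier is another matter: its median move, 5.2 kcal/mol, is at least twice the gap's, 0.6 kcal/mol; what is counted is what the change of medium does to a pair's gap, not the error of the continuum model. For this pair the gap's move is 0.1 kcal/mol: within the 1.4 kcal/mol that covers eight cases of ten; and the order stands: the lower barrier is the acetyl(methyl)amino member's in the gas phase and in the conductor-like model of acetonitrile.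

How often such an estimate holds was counted on some computed cases of the class; for further cases it may hold less often.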